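How high is the barrier of this addition, and what does its transition state look like?

Let us begin with what a forecaster could work from. The forecaster saw no number of the calculation. It saw the structures, the bonds that change, the level, the medium and what was asked, and you and I can start from that same place. The step as drawn is `C[N+:6](=[CH2:4])[N-:9]C(=O)C(F)(F)F.C/[CH:5]=[CH:1]\C=O>>C[N:6]1[CH2:4][C@@H:1](C=O)[C@@H:5](C)[N:9]1C(=O)C(F)(F)F`. The step drawn here, read from left to right, is a 1,3-dipolar cycloaddition of an azomethine imine to an alkene. Partner A is `[CH2:4]=[N+:6](C)[N-:9]C(=O)C(F)(F)F`, which bears C4, N6 and N9, and partner B is `C/[CH:5]=[CH:1]\C=O`, which bears C1 and C5.

Read the drawing slowly. Partner A is a chain of three atoms, C4, N6 and N9, with a formal positive charge on N6 and a formal negative charge on N9. N6 also carries a methyl group, and N9 carries the trifluoroacetyl group. Partner B has the double bond C1-C5, with the formyl group on C1 and the methyl group on C5. Two new bonds are drawn, C4-C1 and N9-C5. C4-N6 drops to a single bond, and C1-C5 drops to a single bond. The product is a five-membered ring with two neighbouring nitrogens in it.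

Now follow the forecaster's thinking. The forecaster reasoned that the trifluoroacetyl group would pull electron density away from N9, and it mistakenly judged that C4 would be the more nucleophilic end of partner A, though in an azomethine imine that end is the terminal nitrogen, here N9. It thought that C4-C1 would join that supposedly nucleophilic carbon to the carbon bearing the formyl group. The forecaster argued that N9-C5 would link a deactivated nitrogen to a carbon carrying a methyl group. It expected C4-C1 to be noticeably shorter than N9-C5 at the transition state. The forecaster reasoned that the trifluoroacetyl group should deactivate the dipole, and it reasoned that the methyl group on C5 should raise the cost of forming N9-C5. The forecaster concluded that both groups should push the barrier up. The forecaster reasoned that forming two new bonds should release energy, and it concluded that the transition state should be early.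

Now we can go through the calculation one item at a time, starting with the geometry. On this path the transition state is exo, with the formyl group s-cis to the C1-C5 double bond and with a single imaginary frequency of 291i cm-1. The optimised structure has C4-C1 at 2.23 Å at the transition state. The forecast of 2.20 Å for C4-C1 turned out 0.03 Å too short, which counts as a hit. For the nitrogen end, the calculation places N9-C5 at 2.20 Å. The forecast of 2.50 Å for N9-C5 turned out 0.30 Å too long. For scale, compare C4-C1 at 1.53 Å at the product end of the path and N9-C5 at 1.49 Å.

Lengths are one ruler, and bond orders are another. By bond order is meant the Wiberg bond order in the IAO basis, by charge the IAO charge, at B3LYP-D3(BJ)/def2-SVP. The saddle point carries a bond order of 0.33 for C4-C1 at the transition state and a bond order of 0.32 for N9-C5. Beside them stand a bond order of 1.43 for C4-N6 and a bond order of 1.41 for C1-C5. Put as progress, C4-C1 has covered 33% of the way to its product bond order, and N9-C5 has covered 33% of the way to its product bond order. On average the two forming bonds stand at 33% of their change in bond order. The blind forecast that the transition state would be early holds: this is an early transition state. N9-C5 and C4-C1 are about equally far along at the transition state, with a synchronicity of 1.00 at the transition state. The motion across the saddle point adds one more view of these two bonds: C4-C1 makes up 73% of the stretching of the two forming bonds in the imaginary mode, and N9-C5 makes up 27% of the stretching of the two forming bonds in the imaginary mode. Along the path the bonds change in one stage.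

A word on the orbitals of the two partners is useful next. Partner A has the HOMO of partner A at -6.8 eV at B3LYP-D3(BJ)/def2-SVP, and partner B has the HOMO of partner B at -6.9 eV at B3LYP-D3(BJ)/def2-SVP. Between the two partners, the gap from the HOMO of partner B to the LUMO of partner A at B3LYP-D3(BJ)/def2-SVP, 4.5 eV, is smaller than the gap from the HOMO of partner A to the LUMO of partner B at B3LYP-D3(BJ)/def2-SVP, 4.9 eV.

Energies close the answer. Here the level is ωB97M-V/def2-TZVP//B3LYP-D3(BJ)/def2-SVP in the gas phase, energies are told in electronic energy and a barrier is measured from the complex of the two partners, save where something else is named. Reaching the transition state means distorting both partners, and the electronic distortion energy of partner B at B3LYP-D3(BJ)/def2-SVP in the gas phase, 8.3 kcal/mol, is smaller than that of partner A, 13.6 kcal/mol. Against that cost stands an electronic interaction energy of -20.5 kcal/mol between the two distorted partners at the transition state at B3LYP-D3(BJ)/def2-SVP in the gas phase. Over the whole step there is a -34.5 kcal/mol reaction energy between the minima at the two ends of the path, in electronic energy at ωB97M-V/def2-TZVP//B3LYP-D3(BJ)/def2-SVP in the gas phase. That leaves your first question, and the climb to the transition state comes out as a 10.7 kcal/mol barrier above the complex of the two partners, in electronic energy at ωB97M-V/def2-TZVP//B3LYP-D3(BJ)/def2-SVP in the gas phase. The blind forecast of 22.0 kcal/mol for the barrier in electronic energy above the complex of the two partners at ωB97M-V/def2-TZVP//B3LYP-D3(BJ)/def2-SVP in the gas phase turned out 11.3 kcal/mol too high.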